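`c1coc(S[C:1]([O:4][CH2:7][CH:3]=[CH2:2])=[S:8])n1`

The ring of atoms in which the bonds change has six members, S8, C1, O4, C7, C3 and C2, in the rearrangement `c1coc(S[C:1]([O:4][CH2:7][CH:3]=[CH2:2])=[S:8])n1>>c1coc(S[C:1](=[O:4])[S:8][CH2:2][CH:3]=[CH2:7])n1`. At the saddle point these six atoms lie roughly as in the chair form of cyclohexane. In the reactant, C1 is a thiocarbonyl carbon: it is double-bonded to S8 and single-bonded to O4 and to a second sulfur atom. That second sulfur carries an oxazole ring, attached at the ring carbon that stands between the ring oxygen and the ring nitrogen. O4 carries an allyl group: C7 is its methylene carbon joined to O4, C3 is its middle carbon, and C2 is its terminal methylene carbon, double-bonded to C3. C7, C3 and C2 carry hydrogen atoms and no other group. S8-C2 forms, and in the same step O4-C7 breaks. C1-O4 rises to a double bond and S8-C1 drops to a single bond; C7-C3 rises to a double bond and C3-C2 drops to a single bond. The product bears the allyl group on S8, through C2, with C7 as its new terminal methylene carbon, and C1 bears O4 as a carbonyl oxygen.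

33 reactions that we have computed ourselves make up a card (a summary in numbers, counted over reactions of one class) of this reaction's class: each is, as drawn, a [3,3] rearrangement of an O-allylic thiono compound to the S-allylic thiolo compound, drawn as one step; all of them start from an O-allyl S-methyl xanthate or an O-allyl N,N-dimethylthionocarbamate with a group on the middle carbon of the allyl part, or an O-allyl thionoester or xanthate whose allyl part bears no group; where a reaction has more than one path, the card counts the one that passes through a chair-shaped saddle point. The setting: electronic energy, ωB97M-V/def2-TZVP//B3LYP-D3(BJ)/def2-SVP, the gas phase; a barrier is measured from the minimum at the reactant end of the path. From 19.8 kcal/mol to 27.2 kcal/mol run the middle eight tenths of the card's barriers; the median of all is 24.8 kcal/mol. The card's test on itself: each member is left out in turn and given the median of the others; the mean absolute error is 2.9 kcal/mol, and 55% of the estimates lie within two kcal/mol. Estimated from the other members alone, this reaction's barrier is 24.7 kcal/mol. This reaction's calculated barrier is 26.2 kcal/mol. Among the card's barriers this one lies inside the span that holds eight of ten. The estimate missed by 1.5 kcal/mol, too low; that is smaller than the card's mean error of 2.9 kcal/mol. At the saddle point, the card has S8-C2 between 2.57 Å and 2.71 Å in eight of ten reactions and estimates 2.64 Å; calculated: 2.73 Å; the card has O4-C7 between 1.90 Å and 1.92 Å in eight of ten reactions and estimates 1.91 Å; calculated: 1.92 Å.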